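`[CH:2]#[N+:5][NH-:3].CC(C)C[CH:8]=[CH2:4]`

Five atoms make the ring in which the bonds change: C2, N5 and N3 from `[CH:2]#[N+:5][NH-:3]`, C8 and C4 from `CC(C)C[CH:8]=[CH2:4]`. Both paths have this ring of five at the transition state, and what differs is which end meets which. In the three-atom molecule, C2 carries one hydrogen and is triple-bonded to N5, which has the formal positive charge. N3 stands at the other end, with one hydrogen and the formal negative charge. In the other molecule, C8-C4 is the double bond. C8 is the substituted carbon, carrying the branched chain, and C4 is the methylene end.

Two bonds form on either path, and the fork lies in the pairing. On the substituted carbon at carbon path, C2-C8 and N3-C4 are the new bonds: `[CH:2]#[N+:5][NH-:3].CC(C)C[CH:8]=[CH2:4]>>CC(C)C[C@H:8]1[CH:2]=[N:5][NH:3][CH2:4]1`. Walking round the product ring gives C8, C2, N5, N3, C4, and the product is `CC(C)C[C@H:8]1[CH:2]=[N:5][NH:3][CH2:4]1`. On the substituted carbon at nitrogen path the pairing swaps, and C2-C4 and N3-C8 are the new bonds: `[CH:2]#[N+:5][NH-:3].CC(C)C[CH:8]=[CH2:4]>>CC(C)C[C@H:8]1[NH:3][N:5]=[CH:2][CH2:4]1`. Here the walk gives C8, N3, N5, C2, C4, and the product is `CC(C)C[C@@H:8]1[CH2:4][CH:2]=[N:5][NH:3]1`. Either way C8-C4 drops to a single bond, and C2-N5 goes from the triple bond drawn in the open molecule to the double bond drawn in the ring. The formal charges on N5 and N3 are gone in both drawn products, and N3 keeps its hydrogen.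

Open questions for these notes: how far has each new bond come at its transition state, how high is each barrier, and how far apart do the two barriers stand?

Take the substituted carbon at carbon path and look at its two new bonds. The calculation has 2.30 Å for C2-C8 and 2.43 Å for N3-C4 at the transition state of the substituted carbon at carbon path. For how far each has come I need bond orders, and a note on those: bond orders are Wiberg bond orders in the IAO basis, at B3LYP-D3(BJ)/def2-SVP. C2-C8 has made 27% of its change in bond order at the transition state of the substituted carbon at carbon path, and N3-C4 has made 22% of its change in bond order.

On to the substituted carbon at nitrogen path, with the same two questions. Its optimised structure has 2.29 Å for C2-C4 and 2.46 Å for N3-C8 at the transition state of the substituted carbon at nitrogen path. C2-C4 has made 27% of its change in bond order, and N3-C8 has made 21% of its change in bond order.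

Now the heights, with both paths leaving from the same two molecules. Note to self: unless something else is named, an energy here is an electronic energy at ωB97M-V/def2-TZVP on geometries from B3LYP-D3(BJ)/def2-SVP in the gas phase, and a barrier is counted from the separated molecules. For the two saddle points, the barrier in electronic energy above the separated molecules at ωB97M-V/def2-TZVP//B3LYP-D3(BJ)/def2-SVP in the gas phase on the substituted carbon at nitrogen path, 8.3 kcal/mol, and that on the substituted carbon at carbon path, 9.1 kcal/mol, are about the same. As for the gap, the barrier in electronic energy above the separated molecules at ωB97M-V/def2-TZVP//B3LYP-D3(BJ)/def2-SVP in the gas phase of the substituted carbon at carbon path and that of the substituted carbon at nitrogen path lie 0.8 kcal/mol apart, which counts as about the same. Verdict for these notes: the substituted carbon at nitrogen path and the substituted carbon at carbon path lie too close to name a winner.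

What sets the two transition states apart? Start with where each one stands along its path. The transition state is early in both paths.

Next the product side, where the two rings differ in the neighbours of the chain-bearing carbon. The reaction energy in electronic energy between the separate, relaxed molecules of the two sides at ωB97M-V/def2-TZVP//B3LYP-D3(BJ)/def2-SVP in the gas phase on the substituted carbon at carbon path, -66.9 kcal/mol, is higher than that on the substituted carbon at nitrogen path, -68.5 kcal/mol.

And the two barriers at the level of the geometries? The barrier in electronic energy above the separated molecules at B3LYP-D3(BJ)/def2-SVP in the gas phase on the substituted carbon at carbon path, 6.0 kcal/mol, is higher than that on the substituted carbon at nitrogen path, 4.8 kcal/mol.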